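Start with the groups on the reacting atoms, as the drawing shows them: `CC[C:8]1=[CH:6][CH:2]=[CH:3]C1.c1coc(C[CH:5]=[O:4])n1>>CC[C@@:8]12C[C@@H:3]([CH:2]=[CH:6]1)[O:4][C@H:5]2Cc1ncco1`. Which groups do you find there? In the five-membered ring, C8 carries the ethyl group and C6 next to it carries a hydrogen. C3 also carries a hydrogen, and a ring methylene links C3 back to C8. In the other molecule, C5 is the aldehyde carbon, with O4 as its oxygen, and a methylene joins C5 to the oxazole ring.

The step drawn here, read from left to right, is a hetero-Diels-Alder reaction of a diene with a heterodienophile.

What must change? Two bonds form: C8-C5 and C3-O4. C5-O4 drops to a single bond, C8-C6 drops to a single bond and C2-C3 drops to a single bond, while C6-C2 rises to a double bond.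

What would you expect from the structures alone? The forecaster reasoned that the aldehyde had only a methylene linked to the oxazole ring and no activating group. It reasoned that such a carbonyl would be an ordinary partner, and mistook it for a weakly polarized one, though even an unactivated aldehyde carbonyl is strongly polarized. The forecaster judged the barrier from that plain carbonyl. The forecaster expected the reaction to run clearly downhill since two pi bonds would become two sigma bonds. It expected less gain than in all-carbon cases since the carbon-oxygen single bond gained should be worth less against the strong carbonyl double bond lost. The forecaster reasoned that the bridgehead in the bicyclic product would reduce the gain further.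

So how high is the climb? The level is ωB97M-V/def2-TZVP//B3LYP-D3(BJ)/def2-SVP in the gas phase, the energies are given in electronic energy and a barrier is counted from the separated molecules, unless something else is named. For the bare saddle point, the calculation finds a barrier of 16.1 kcal/mol in electronic energy above the separated molecules at ωB97M-V/def2-TZVP//B3LYP-D3(BJ)/def2-SVP in the gas phase. The blind forecast of 27.0 kcal/mol for the barrier in electronic energy above the separated molecules at ωB97M-V/def2-TZVP//B3LYP-D3(BJ)/def2-SVP in the gas phase turned out 10.9 kcal/mol too high.

Now walk through the other kinds of energy with me. With zero-point motion included, you reach a barrier of 18.5 kcal/mol in electronic energy with zero-point energy above the separated molecules at ωB97M-V/def2-TZVP//B3LYP-D3(BJ)/def2-SVP in the gas phase. Enthalpy comes next, with a barrier of 17.6 kcal/mol in enthalpy above the separated molecules at ωB97M-V/def2-TZVP//B3LYP-D3(BJ)/def2-SVP in the gas phase.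

What is the free energy of activation? It is the height of the saddle point above the starting molecules that governs the rate at a given temperature.

The harmonic treatment brings a barrier of 32.8 kcal/mol in free energy (harmonic, 1 atm) above the separated molecules at ωB97M-V/def2-TZVP//B3LYP-D3(BJ)/def2-SVP in the gas phase. Treat the low modes after Grimme and you have a barrier of 33.2 kcal/mol in free energy (low modes after Grimme, 1 atm) above the separated molecules at ωB97M-V/def2-TZVP//B3LYP-D3(BJ)/def2-SVP in the gas phase. Now change the standard state, and the harmonic treatment yields a barrier of 30.9 kcal/mol in free energy (harmonic, 1 M) above the separated molecules at ωB97M-V/def2-TZVP//B3LYP-D3(BJ)/def2-SVP in the gas phase. Keep that standard state with the low modes after Grimme, and you arrive at a barrier of 31.3 kcal/mol in free energy (low modes after Grimme, 1 M) above the separated molecules at ωB97M-V/def2-TZVP//B3LYP-D3(BJ)/def2-SVP in the gas phase.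

Where does the step lead? The path ends with a -3.7 kcal/mol reaction energy in electronic energy between the minima at the two ends of the path at B3LYP-D3(BJ)/def2-SVP in the gas phase. The same path shows a -8.7 kcal/mol reaction energy in electronic energy between the minima at the two ends of the path at ωB97M-V/def2-TZVP//B3LYP-D3(BJ)/def2-SVP in the gas phase. The two sides yield a -14.7 kcal/mol reaction energy in electronic energy between the separate, relaxed molecules of the two sides at ωB97M-V/def2-TZVP//B3LYP-D3(BJ)/def2-SVP in the gas phase. The blind forecast of -12.0 kcal/mol for the reaction energy in electronic energy between the separate, relaxed molecules of the two sides at ωB97M-V/def2-TZVP//B3LYP-D3(BJ)/def2-SVP in the gas phase turned out 2.7 kcal/mol too high.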